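How does a hydroxyl group get from nitrogen onto a carbonyl carbon two atoms away, in one step?

I begin with the reactant, `C[CH:2]([C:6](N)=O)[NH:7][OH:3]`. C2 is the hub. It carries a methyl group, a hydrogen, the amide carbon C6 and the nitrogen N7. N7 carries a hydrogen and the hydroxyl oxygen O3. C6 has its carbonyl oxygen and an amino group.

Now the products, `[H]/[N:7]=[CH:2]\C` and `N[C:6](=O)[OH:3]`. I list the changes. C6-O3 forms. C2-C6 breaks. N7-O3 breaks. C2-N7 rises to a double bond. I count the reacting atoms: C2, C6, O3, N7. Each is joined to the next, so the transition state is a ring of four atoms. The hydroxyl hydrogen remains on O3, and the hydrogen on N7 remains there. No hydrogen changes its partner.

That leaves three questions. How stretched are the three ring bonds at the saddle point? How far has each come? Which side does the saddle point look like?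

Lengths come before anything else. The calculation gives 1.89 Å for C6-O3 and 1.87 Å for C2-C6 and 2.01 Å for N7-O3 at the transition state.

For the second question I need bond orders, and a convention for them: charges are IAO charges and bond orders are Wiberg bond orders in the IAO basis, at B3LYP-D3(BJ)/def2-SVP on the data set's geometries. On the new bond, C6-O3 stands at 40% of its change in bond order at the transition state. On the carbon-carbon bond, C2-C6 stands at 46% of its change in bond order. On the nitrogen-oxygen bond, N7-O3 stands at 56% of its change in bond order. I set the two breaking bonds side by side: the bond order of N7-O3 at the transition state, 0.43, is smaller than that of C2-C6, 0.49. The fourth edge of the ring shows a bond order of 1.37 for C2-N7 at the transition state. Across the set, the three forming and breaking bonds have made 48% of their change in bond order on average, and the calculation gives a synchronicity of 0.91 at the transition state.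

The third question has its answer: this is a central transition state.

Where does the charge sit in this ring? I look at the migrating oxygen and the carbon that receives it. The calculation puts -0.61 e on O3 at the transition state and 0.52 e on C6.

Only now do I ask for energies. My convention: barriers are counted from the reactant as the data set optimised it on its own; unless something else is named they are given in electronic energy, in the gas phase, at B3LYP-D3/TZVP. The RGD1 data set gives the energies, at B3LYP-D3/TZVP; ours, on the set's geometries, are the bond orders and charges, at B3LYP-D3(BJ)/def2-SVP; the set assigned the saddle point to this reaction with a trained classifier, and it reports no path followed from it at a DFT level.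

How high is the climb? The calculation gives a barrier in electronic energy at B3LYP-D3/TZVP in the gas phase (above the reactant as the data set optimised it on its own) that comes to 60.2 kcal/mol.

How do the two sides compare? The calculation gives a -20.4 kcal/mol reaction energy in electronic energy at B3LYP-D3/TZVP in the gas phase (between the molecules of the two sides, each as the data set optimised it on its own).

And the way back, from the imine and the carbamic acid? For that the calculation gives a reverse barrier of 80.6 kcal/mol in electronic energy at B3LYP-D3/TZVP in the gas phase (above the separate products, each as the data set optimised it on its own).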